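The case is a urea, `C[NH:5][C:8](=O)[NH:2][CH3:6]`, in which the carbonyl carbon C8 carries two nitrogen atoms, N5 and N2. Each nitrogen bears one hydrogen and one methyl group. The hydrogen on N5 is H5; the methyl carbon on N2 is C6, and one of its hydrogens is H6. The products as drawn are `CN=C=O`, `[H][H]` and `C=N`, so one molecule becomes three.

The changes can be read off the labelled reaction, `C[NH:5][C:8](=O)[NH:2][CH3:6]>>C[N:5]=[C:8]=O.[H][H].[NH:2]=[CH2:6]`. C8-N2 breaks, which separates the two nitrogen-bearing fragments. N5-H5 breaks and C6-H6 breaks, and the two released hydrogens are joined as H5-H6 forms. On the side that keeps the carbonyl group, N5-C8 rises to a double bond. On the other side, N2-C6 rises to a double bond. At the saddle point the reacting atoms form a ring of six atoms: N5, H5, H6, C6, N2 and C8.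

The saddle point and the minima on both sides of it were optimised at B3LYP-D3(BJ)/def2-SVP in the gas phase; the other two levels are single points on these structures. Three bonds are given up and one new bond is made. How high is the barrier of such a step, and what does each level make of it? What does each level give for the reaction energy? The convention comes beforehand: barriers are counted from the minimum at the reactant end of the path; unless something else is named they are given in electronic energy, in the gas phase, at B3LYP-D3(BJ)/def2-SVP.

For the climb to the saddle point, the barrier in electronic energy above the minimum at the reactant end of the path in the gas phase, always with the saddle point and the minima on both sides as optimised at B3LYP-D3(BJ)/def2-SVP, comes to 77.0 kcal/mol at B3LYP-D3(BJ)/def2-SVP, 83.0 kcal/mol at M06-2X/def2-TZVP and 82.2 kcal/mol at ωB97M-V/def2-TZVP.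

The reaction energies are treated separately. At the geometry's own level the step has a reaction energy of 54.1 kcal/mol in electronic energy between the minima at the two ends of the path at B3LYP-D3(BJ)/def2-SVP in the gas phase. The first of the single-point levels yields a reaction energy of 54.1 kcal/mol in electronic energy between the minima at the two ends of the path at M06-2X/def2-TZVP//B3LYP-D3(BJ)/def2-SVP in the gas phase. The second yields a reaction energy of 54.3 kcal/mol in electronic energy between the minima at the two ends of the path at ωB97M-V/def2-TZVP//B3LYP-D3(BJ)/def2-SVP in the gas phase.

There remain the shifts of the barrier against the geometry's own level, in the same order of levels. For the first, going from B3LYP-D3(BJ)/def2-SVP to M06-2X/def2-TZVP//B3LYP-D3(BJ)/def2-SVP, in electronic energy in the gas phase, raises the barrier, counted from the minimum at the reactant end of the path, by 5.9 kcal/mol. For the second, going from B3LYP-D3(BJ)/def2-SVP to ωB97M-V/def2-TZVP//B3LYP-D3(BJ)/def2-SVP, in electronic energy in the gas phase, raises the barrier, counted from the minimum at the reactant end of the path, by 5.1 kcal/mol.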